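Question: how far along its path does the saddle point of this step lie, how does that go with the reaction energy, and does the step go with its class?

The structures as drawn are `C[C@@H](c1cccc([N+](=O)[O-])c1)[CH:1]=[O+:7][BH3-:4]>>C[C@@H](c1cccc([N+](=O)[O-])c1)[CH2:1][O:7][BH2:4]`. On the left, C1 carries one hydrogen and is doubly bonded to O7. Its third neighbour is a stereogenic carbon, which carries a methyl group, a hydrogen and a benzene ring. That ring bears a nitro group meta to the point of attachment, so the nitro group stands on the ring and away from the reacting atoms. O7 carries a formal positive charge and has B4 as its second neighbour. B4 carries a formal negative charge and three hydrogens, one of which is H4. Boron therefore bears hydrogen alone, apart from its link to O7.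

As drawn, from left to right, this step is a hydride shift from boron to carbon in the Lewis adduct of a borane and a carbonyl compound.

Read from left to right, the drawing changes in a few plain ways. H4-C1 forms and B4-H4 breaks, both in the same step, and the atom that changes partners is H4. C1-O7 drops to a single bond. B4-O7 is drawn as a single bond on both sides of the arrow. On the right, C1 has four neighbours: the stereogenic carbon, O7, the former H4 and the hydrogen it carried from the start. O7 has the same two neighbours as on the left, now with two single bonds and no formal charge. B4 has gone from four neighbours to three, O7 and two hydrogens, and it also has no formal charge. The two formal charges of the nitro group stand the same on both sides. The stereogenic carbon keeps its four neighbours and its drawn arrangement, and the methyl group and the ring remain where they were. The reacting atoms are therefore C1, O7, B4 and H4, and the substituted carbon next to C1 is a bystander in the drawing.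

Counted from the minimum at the reactant end of the path, the energies are electronic, at B3LYP-D3(BJ)/def2-SVP in the gas phase; how far a bond has come is measured by the share made of its change in Wiberg bond order from end to end of the path. The barrier comes to 14.8 kcal/mol, the reaction energy to -39.3 kcal/mol. The saddle point in numbers: H4-C1 2.12 Å (bond order 0.06) and B4-H4 1.24 Å (bond order 0.89). The 238 steps of its class, computed alike, have a median of 9% for how far the two forming and breaking bonds have come at the saddle point, and eight of ten lie between 5% and 13%; here it is 6% on the mean: this step lies at the lower edge of that span, within a point of its end. These steps split at their median reaction energy, -37.7 kcal/mol: the more downhill half has its saddle points at a median of 11%, the other half at 8%: 3 points apart, the more downhill half the further along, but step by step the tie is weak (a correlation of -0.25 between reaction energy and progress; short of -0.50): in this class the two halves do not part clearly; this step is of the more downhill half. Beside two other classes computed alike, from the most downhill on, each with its median reaction energy and the median of how far the bonds have come at its saddle points: this step's class, 238 steps: -37.7 kcal/mol, 9%; a 1,3-dipolar cycloaddition of a nitrile oxide to an imine, 49 steps: -33.2 kcal/mol, 24%; a [1,5]-sigmatropic shift of an acyl group around a cyclopentadiene ring, 184 steps: -2.7 kcal/mol, 49%. A next step of this step's class has 4 points to allow for around the class's median: eight of ten or more of its steps keep within that.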